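A: Start from the drawing, `C[NH:2][NH:3][C:1](C)(C)[CH2:5]O`. N2 carries a methyl group and H2, and it is bonded to N3. N3 is bonded to C1, a carbon with two methyl groups, and C1 holds the methylene carbon C5 with its hydroxyl group.

B: And the products?

A: `C/[N:2]=[NH+:3]\[C-:1](C)C` and `O[CH3:5]`. C5 leaves with its oxygen and picks up H2, so methanol comes off. What remains is drawn with a double bond between the two nitrogens, a positive charge on N3 and a negative charge on C1.

B: So which bonds change?

A: C1-C5 breaks, N2-H2 breaks, and C5-H2 forms. One molecule goes in and two come out.

B: Nothing is computed for it yet. What can we lean on for a barrier?

A: On reactions with the same change of bonds.

The members of the class share this much: C5-H2 forms, C1-C5 and N2-H2 break, and C1-N3 changes its bond order, from one reactant molecule, in the RGD1 data set, computed anew at B3LYP-D3(BJ)/def2-SVP. Nothing else is shared by rule. The numbers of the class are counted over 30 of the reactions of this class from the RGD1 data set that we have computed anew, each with a path of our own that joins its two ends.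

B: Before you quote an energy, say what kind of energy it is.

A: The convention is this: unless something else is named, an energy here is an electronic energy at ωB97M-V/def2-TZVP on geometries from B3LYP-D3(BJ)/def2-SVP in the gas phase, and a barrier is counted from the minimum at the reactant end of the path.

B: How close does such a card come when it is tried on its own members?

A: That test yields a mean absolute error of 8.5 kcal/mol for the card's own estimate of the barrier in electronic energy (the median of the other members), each member left out in turn.

B: Then the anchor itself. Where does the middle lie, and where the upper end?

A: The count over these reactions has a median barrier of the class of 74.1 kcal/mol in electronic energy above the minimum at the reactant end of the path. Toward the top stands a 90th-percentile barrier of the class of 92.6 kcal/mol.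

B: And for our hydrazine?

A: For this reaction, the class card's estimate of 74.0 kcal/mol for the barrier in electronic energy above the minimum at the reactant end of the path at ωB97M-V/def2-TZVP//B3LYP-D3(BJ)/def2-SVP in the gas phase, made without this reaction, came out 1.5 kcal/mol too low.

B: So its own saddle point has been located. What does it cost?

A: The path of this reaction has a barrier of 75.5 kcal/mol in electronic energy above the minimum at the reactant end of the path at ωB97M-V/def2-TZVP//B3LYP-D3(BJ)/def2-SVP in the gas phase. Between its ends lies a reaction energy of 34.4 kcal/mol in electronic energy between the minima at the two ends of the path at ωB97M-V/def2-TZVP//B3LYP-D3(BJ)/def2-SVP in the gas phase.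

B: Now the geometry. How long is the forming bond in the class?

A: There is a median C5-H2 length of 1.44 Å at the transition states of the class, with a 10th-percentile C5-H2 length of 1.32 Å. For the two breaking bonds the upper marks are a 90th-percentile C1-C5 length of 2.56 Å and a 90th-percentile N2-H2 length of 1.40 Å.

B: What did the card say for our three distances?

A: For the new bond to hydrogen, the class card's estimate of 1.44 Å for C5-H2 at the transition state, made without this reaction, came out 0.05 Å too short. For the carbon-carbon bond, the class card's estimate of 2.46 Å for C1-C5 at the transition state, made without this reaction, came out 0.22 Å too short. For the bond from nitrogen to hydrogen, the class card's estimate of 1.27 Å for N2-H2 at the transition state, made without this reaction, came out 0.05 Å too long.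

B: Give me the optimised saddle point in one line.

A: It has 1.49 Å for C5-H2 and 2.68 Å for C1-C5 and 1.22 Å for N2-H2 at the transition state.

B: Where on the path does it stand, and how is progress judged?

A: On the measure, the bond orders are of Wiberg's kind, in the IAO basis, at B3LYP-D3(BJ)/def2-SVP. By the calculation, this is a central transition state.

B: Which of the changing bonds has come furthest?

A: Against the forming bond, C1-C5 is further along than C5-H2 at the transition state. Against the other breaking bond, at the transition state, N2-H2 is less advanced than C1-C5.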